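The forecaster could see the drawn structures, the bonds that change, the level and the medium. It could see no number of the calculation.

What is drawn? The reaction is `C/[N+:4]([CH2-:3])=[CH:9]/C.C[C:5](CC#N)=[CH2:6]>>C[N:4]1[CH2:3][CH2:6][C@@:5](C)(CC#N)[C@@H:9]1C`.

The step drawn here, read from left to right, is a 1,3-dipolar cycloaddition of an azomethine ylide to an alkene.

Partner A is `[CH2-:3]/[N+:4](C)=[CH:9]\C`, which bears C3, N4 and C9, and partner B is `[CH2:6]=[C:5](C)CC#N`, which bears C5 and C6.

What can be read off the drawing? Partner A has a positive charge on N4 and a negative charge on C3, and a double bond joins N4 to C9. C9 carries a methyl group, N4 carries another, and C3 is a methylene end. In partner B a double bond joins C5 to C6. C5 carries a methyl group and a cyanomethyl group, and C6 is a methylene end. On the right side C3-C6 and C9-C5 are new bonds, and they close a five-membered ring of N4, C3, C6, C5 and C9. C5-C6 and C9-N4 each drop to a single bond, and no bond breaks in the drawing.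

What might one foresee from this? With no electron-withdrawing group on it, partner A should be a high-lying, nucleophilic dipole. The cyano group of partner B should do little to lower its empty orbital behind the insulating methylene. The frontier-orbital gap should then be moderate, and the forecaster expected a barrier to match. The forecaster reasoned that two new bonds with none broken would make the step strongly exothermic, and it expected an early transition state with both new bonds still long. The forecaster reasoned that C3 and C6 would meet freely as two unsubstituted methylene ends. C3 should also carry the larger orbital coefficient, and that contact should be the shorter bond. C9-C5 should be clearly the longer one, with a methyl group on C9 and a quaternary centre growing at C5.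

How high is the climb? Unless something else is named, an energy here is an electronic energy at ωB97X-D/def2-TZVP on geometries from B3LYP-D3(BJ)/def2-SVP in the gas phase and a barrier is counted from the separated molecules. The whole step comes to a reaction energy of -69.8 kcal/mol between the separate, relaxed molecules of the two sides, in electronic energy at ωB97X-D/def2-TZVP//B3LYP-D3(BJ)/def2-SVP in the gas phase. One estimate of the climb is a barrier that comes to 7.8 kcal/mol above the separated molecules, in electronic energy at B3LYP/6-31G(d)//B3LYP-D3(BJ)/def2-SVP in the gas phase. The calculation's main figure is a barrier that comes to 2.8 kcal/mol above the separated molecules, in electronic energy at ωB97X-D/def2-TZVP//B3LYP-D3(BJ)/def2-SVP in the gas phase. The blind forecast of 17.0 kcal/mol for the barrier in electronic energy above the separated molecules at ωB97X-D/def2-TZVP//B3LYP-D3(BJ)/def2-SVP in the gas phase was 14.2 kcal/mol too high.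

What stands behind that figure? The frontier levels include the HOMO of partner A at -4.1 eV at B3LYP-D3(BJ)/def2-SVP and the LUMO of partner B at -0.3 eV at B3LYP-D3(BJ)/def2-SVP. The other pair consists of the HOMO of partner B at -7.5 eV at B3LYP-D3(BJ)/def2-SVP and the LUMO of partner A at 0.2 eV at B3LYP-D3(BJ)/def2-SVP. The gap from the HOMO of partner A to the LUMO of partner B at B3LYP-D3(BJ)/def2-SVP, 3.8 eV, is smaller than the gap from the HOMO of partner B to the LUMO of partner A at B3LYP-D3(BJ)/def2-SVP, 7.7 eV. On the energy side of the saddle point, the electronic distortion energy of partner A at B3LYP-D3(BJ)/def2-SVP in the gas phase, 8.9 kcal/mol, and that of partner B, 9.0 kcal/mol, are about the same. The partners then meet with an electronic interaction energy of -20.2 kcal/mol between the two distorted partners at the transition state at B3LYP-D3(BJ)/def2-SVP in the gas phase.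

What does the saddle point look like? The calculation locates a structure with a single imaginary frequency of 327i cm-1, and the path runs in one stage. The reacting atoms form a ring of five atoms at the transition state, and the shape is exo. The optimised structure has C9-C5 at 2.50 Å at the transition state. The forecast of 2.48 Å for C9-C5 was 0.02 Å too short, which counts as a hit. The second new bond appears as C3-C6 at 2.40 Å. The forecast of 2.20 Å for C3-C6 was 0.20 Å too short. The finished ring holds C9-C5 at 1.57 Å at the product end of the path and C3-C6 at 1.53 Å.

How far have the bonds come? Bond orders are Wiberg bond orders in the IAO basis and charges are IAO charges, at B3LYP-D3(BJ)/def2-SVP. The new bonds show C9-C5 with a bond order of 0.25 at the transition state and C3-C6 with a bond order of 0.31. The bonds around them stand at C5-C6 with a bond order of 1.59, C9-N4 with a bond order of 1.31 and C3-N4 with a bond order of 1.30. Charge has moved between the molecules as well: partner A has given up 0.19 e of charge at the transition state, and partner B has taken up 0.19 e of charge at the transition state. C9-C5 stands at 25% of its change in bond order at the transition state, and C3-C6 stands at 29% of its change in bond order. C3-C6 and C9-C5 are about equally far along at the transition state. The two forming bonds have made 27% of their change in bond order on average at the transition state. The blind forecast that the transition state would be early holds: this is an early transition state.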